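The tert-butyl member: `CC(C)(C)/[CH:4]=[CH:3]/[CH2:9][SiH:8](C)C>>CC(C)(C)[C@H:4]([SiH:8](C)C)[CH:3]=[CH2:9]`. The 3-cyanophenyl member: `C[SiH:8](C)[CH2:9]/[CH:3]=[CH:4]/c1cccc(C#N)c1>>C[SiH:8](C)[C@@H:4](c1cccc(C#N)c1)[CH:3]=[CH2:9]`. The two reactions drawn here belong to one class: read from left to right, each is a 1,3-silyl shift of an allylsilane.

Both reactions share one reacting core. The silicon atom Si8 carries two methyl groups and one hydrogen, and it is bonded to the methylene carbon C9. C9 is bonded to C3, and a carbon-carbon double bond joins C3 to C4. In the tert-butyl member and in the 3-cyanophenyl member alike, the bond Si8-C4 forms and the bond Si8-C9 breaks. C3-C4 drops to a single bond, and C9-C3 rises to a double bond. Si8 keeps its two methyl groups and its hydrogen throughout.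

The one group that is changed stands on C4, an atom that gains a bond to silicon. In the tert-butyl member, C4 bears a tert-butyl group, attached through its quaternary carbon. In the 3-cyanophenyl member, C4 bears a benzene ring, attached through a ring carbon, and the cyano group stands meta to that carbon. Each product ends in a terminal vinyl group made of C3 and C9. Its C4 is a stereocentre that bears hydrogen, the dimethylsilyl group, the vinyl group and the group that varies.

One set of geometries, from B3LYP-D3(BJ)/def2-SVP, serves both levels; either member's barrier starts from the reactant at its lowest located minimum; at 1.0 kcal/mol or less a gap counts as too close to call; every barrier below is an electronic energy in the gas phase. The tert-butyl member comes to a barrier of 49.0 kcal/mol at M06-2X/def2-TZVP, the 3-cyanophenyl member to one of 45.2 kcal/mol; the 3-cyanophenyl member's is the lower by 3.8 kcal/mol. At ωB97M-V/def2-TZVP the barrier is 49.9 kcal/mol for the tert-butyl member and 47.0 kcal/mol for the 3-cyanophenyl member: the two lie 2.9 kcal/mol apart, and the 3-cyanophenyl member has the lower barrier. The change from M06-2X/def2-TZVP to ωB97M-V/def2-TZVP moves the tert-butyl member's barrier by +0.9 kcal/mol and the 3-cyanophenyl member's by +1.8 kcal/mol; with its sign, as the 3-cyanophenyl member's barrier less the tert-butyl member's, the gap reads -3.8 kcal/mol and then -2.9 kcal/mol: a move of 0.9 kcal/mol. Across 245 counted pairs of 186 reactions in this class, the same change of level moves a barrier by 1.4 kcal/mol in the median and a pair's gap by 0.2 kcal/mol, sizes without sign; eight of ten gaps move by 0.6 kcal/mol or less; counted over the 153 pairs whose gap is called at M06-2X/def2-TZVP: the same order at ωB97M-V/def2-TZVP in 140, the other order in none, too close to call in 13; this pair is among those counted. Turning to a further pair of the class, carry the gap over from M06-2X/def2-TZVP to ωB97M-V/def2-TZVP unchanged and allow 0.6 kcal/mol, which covers eight cases of ten; a single barrier is another matter: its median move, 1.4 kcal/mol, is at least twice the gap's, 0.2 kcal/mol; none of these numbers says how accurate either level is. This pair's gap moves by 0.9 kcal/mol, beyond the allowance of 0.6 kcal/mol; the order of the two holds, with the 3-cyanophenyl member the lower at M06-2X/def2-TZVP as at ωB97M-V/def2-TZVP.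

How often such an estimate holds was counted on some computed cases of the class; for further cases it may hold less often.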